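What sits on the reacting atoms, and what does the drawing settle before any energy is known? The step as drawn is `O=C1N(C2CC2)C(=O)[CH:3]=[CH:8]1.C[C:4](=[O:1])[O:6][OH:10]>>O=C1N(C2CC2)C(=O)[C@H:3]2[C@@H:8]1[O:10]2.C[C:4]([OH:1])=[O:6]`. The ring of `O=C1[CH:8]=[CH:3]C(=O)N1C1CC1` has five atoms, and its nitrogen carries a cyclopropyl group between two carbonyl groups. C3 and C8 are joined by a double bond, and each bears one hydrogen and one of those ring carbonyl groups. In `C[C:4](=[O:1])[O:6][OH:10]`, C4 carries a methyl group, a double bond to O1 and a single bond to O6. O6 is joined to O10, which bears H10. Comparing the two sides, C8-O10 and C3-O10 form, O10-O6 and O10-H10 break, and H10-O1 forms. C8-C3 drops to a single bond, C4-O1 drops to a single bond, and O6-C4 rises to a double bond.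

As drawn, from left to right, this step is an epoxidation of an alkene by a peracid (the Prilezhaev reaction).

What could be expected from the structures alone? The forecaster reasoned that the alkene would attack the peracid as a nucleophile. The forecaster reasoned that the two carbonyl groups would pull electron density out of the double bond. It expected a sluggish alkene and a barrier above that of an ordinary alkene. The forecaster reasoned that exchanging the weak oxygen-oxygen bond and the carbon-carbon pi bond for two strong carbon-oxygen sigma bonds would release energy. The forecaster expected the new epoxide ring and the lost conjugation to take back part of that gain.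

Any number needs a convention first. Energies are given in electronic energy at ωB97M-V/def2-TZVP//B3LYP-D3(BJ)/def2-SVP in the gas phase and a barrier is counted from the separated molecules, unless something else is named.

How high is the saddle point, then? The climb comes out as a barrier of 30.0 kcal/mol at ωB97M-V/def2-TZVP//B3LYP-D3(BJ)/def2-SVP in the gas phase, in electronic energy, above the separated molecules. The blind forecast of 24.0 kcal/mol for the barrier in electronic energy above the separated molecules at ωB97M-V/def2-TZVP//B3LYP-D3(BJ)/def2-SVP in the gas phase turned out 6.0 kcal/mol too low.

But is that the barrier, or only one kind of it? Zero-point energy is the vibrational energy that a molecule keeps even at absolute zero. With that term included, the calculation has a barrier of 29.5 kcal/mol at ωB97M-V/def2-TZVP//B3LYP-D3(BJ)/def2-SVP in the gas phase, in electronic energy with zero-point energy, above the separated molecules. Enthalpy comes next, with a barrier of 29.4 kcal/mol at ωB97M-V/def2-TZVP//B3LYP-D3(BJ)/def2-SVP in the gas phase, in enthalpy, above the separated molecules. Free energy brings a barrier of 41.6 kcal/mol at ωB97M-V/def2-TZVP//B3LYP-D3(BJ)/def2-SVP in the gas phase, in free energy (harmonic, 1 atm), above the separated molecules. The treatment of low modes has to be asked about too, and it gives a barrier of 42.6 kcal/mol at ωB97M-V/def2-TZVP//B3LYP-D3(BJ)/def2-SVP in the gas phase, in free energy (low modes after Grimme, 1 atm), above the separated molecules. What of the standard state? The harmonic count there stands at a barrier of 39.7 kcal/mol at ωB97M-V/def2-TZVP//B3LYP-D3(BJ)/def2-SVP in the gas phase, in free energy (harmonic, 1 M), above the separated molecules. The Grimme count stands at a barrier of 40.7 kcal/mol at ωB97M-V/def2-TZVP//B3LYP-D3(BJ)/def2-SVP in the gas phase, in free energy (low modes after Grimme, 1 M), above the separated molecules.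

All of these start from the separated molecules. Where else can the count begin? The complex of the two partners is a starting point of its own. From it, the climb is a barrier of 37.4 kcal/mol at ωB97M-V/def2-TZVP//B3LYP-D3(BJ)/def2-SVP in the gas phase, in electronic energy, above the complex of the two partners. The same start in free energy yields a barrier of 36.7 kcal/mol at ωB97M-V/def2-TZVP//B3LYP-D3(BJ)/def2-SVP in the gas phase, in free energy (harmonic, 1 M), above the complex of the two partners. How far apart do the two zeros lie? Counted from the complex of the two partners the barrier in electronic energy at B3LYP-D3(BJ)/def2-SVP in the gas phase is 10.8 kcal/mol higher than counted from the separated molecules. Keep basis-set superposition in mind: with a double-zeta basis, partners that sit close use each other's basis functions, so the complex and the saddle point both come out a few kcal/mol too low relative to the separated molecules.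

Where does the step lead? The path ends with a -44.3 kcal/mol reaction energy at ωB97M-V/def2-TZVP//B3LYP-D3(BJ)/def2-SVP in the gas phase, in electronic energy, between the minima at the two ends of the path. The geometry level has a -42.7 kcal/mol reaction energy at B3LYP-D3(BJ)/def2-SVP in the gas phase, in electronic energy, between the minima at the two ends of the path. The free molecules give a -43.8 kcal/mol reaction energy at ωB97M-V/def2-TZVP//B3LYP-D3(BJ)/def2-SVP in the gas phase, in electronic energy, between the separate, relaxed molecules of the two sides. The blind forecast of -50.0 kcal/mol for the reaction energy in electronic energy between the separate, relaxed molecules of the two sides at ωB97M-V/def2-TZVP//B3LYP-D3(BJ)/def2-SVP in the gas phase turned out 6.2 kcal/mol too low.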